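`CC[N-:9]/[N+:6](C)=[N:5]/C.COC(=O)[CH:3]=[CH2:8]`

N5-C8 and N9-C3 are the two bonds to make in `CC[N-:9]/[N+:6](C)=[N:5]/C.COC(=O)[CH:3]=[CH2:8]>>CC[N:9]1[N:6](C)[N:5](C)[CH2:8][C@@H:3]1C(=O)OC`. The step drawn here, read from left to right, is a 1,3-dipolar cycloaddition of an azimine to an alkene. The azimine `CC[N-:9]/[N+:6](C)=[N:5]/C` is an open chain of three nitrogens: N9, N6 and N5. The end atom N9 carries the negative charge and an ethyl group, the middle atom N6 carries the positive charge and a methyl group, and the other end atom N5 carries a methyl group and a double bond to N6. The alkene `[CH2:8]=[CH:3]C(=O)OC` is a methyl ester: C3 bears the ester group and one hydrogen, and C8 is a methylene end. The new bond N9-C3 puts the ethyl-bearing end nitrogen on the ester-bearing carbon, and the new bond N5-C8 puts the methyl-bearing end nitrogen on the methylene carbon. No bond is drawn as cut outright: N5-N6 drops to a single bond, and C8-C3 drops to a single bond. The product `CC[N:9]1[C@@H:3](C(=O)OC)[CH2:8][N:5](C)[N:6]1C` is one neutral molecule, a five-membered ring of three nitrogens and two carbons. Neither N9 nor N6 bears a formal charge on that side. C3 has become a stereocentre, drawn in one configuration. Energies, geometries and harmonic frequencies alike come from B3LYP-D3(BJ)/def2-SVP, gas phase; throughout this class two molecules become one; the two reaction energies told here are taken between the separate, relaxed molecules of the two sides, as the product side's energy less the reactant side's. For this step the calculation gives a reaction energy of -29.6 kcal/mol in electronic energy and of -25.2 kcal/mol with zero-point energy: its correction is +4.4 kcal/mol. The correction is a change in zero-point energy, the energy that every vibration keeps even at absolute zero: two molecules end as one, so free motion has turned into further vibrations, and the product side holds more zero-point energy. Across all classes, over 22,029 computed steps in which two molecules become one (none larger than 28 non-hydrogen atoms), +4.5 kcal/mol is the median correction, and from +3.4 kcal/mol to +5.6 kcal/mol lie four in five; without a class to go by, the estimate is the electronic reaction energy plus 4.5 kcal/mol, give or take 1.1 kcal/mol. That count is mostly of cycloadditions, though, and a whole class of any kind can lie outside its margin. Set apart as this class, 232 counted steps show a median correction of +4.6 kcal/mol, with +4.2 kcal/mol to +5.1 kcal/mol for four in five; this step's own correction lies inside that range. The reaction energy with zero-point energy of a further step of this class is estimated by its electronic reaction energy plus 4.6 kcal/mol, the margin being 0.5 kcal/mol, as far as that range reaches from the median; both margins are on the correction between the two kinds of energy, neither on the level's own error. Here the rule by the count of molecules yields -25.1 kcal/mol and the calculation -25.2 kcal/mol: a gap of 0.1 kcal/mol, inside that rule's margin of 1.1 kcal/mol. By the class's median, -29.6 kcal/mol plus 4.6 kcal/mol, the estimate for this step is -25.0 kcal/mol: a gap of 0.2 kcal/mol to the computed -25.2 kcal/mol, inside the class's margin of 0.5 kcal/mol; here the coarser rule comes nearer.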